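`C[C:9]1=[CH:6][C@@:11]2(C3OCCO3)[N:4]=[N:7][C@@H:1]1[N:8]=[N:5]2`

Two groups stand at or beside the reacting atoms: a dioxolane ring on C11, attached through its carbon between the two oxygens, and a methyl group on C9, the neighbour of C1, which carries one hydrogen. The step as drawn is `C[C:9]1=[CH:6][C@@:11]2(C3OCCO3)[N:4]=[N:7][C@@H:1]1[N:8]=[N:5]2>>C[c:9]1[cH:1][n:7][n:4][c:11](C2OCCO2)[cH:6]1.[N:5]#[N:8]`. The step drawn here, read from left to right, is a retro-Diels-Alder loss of dinitrogen from the bicyclic adduct of an azine and an alkyne. The reactant is a bicycle with C1 and C11 as its bridgeheads, linked by three bridges of two atoms each: the C9-C6 double bond, the N4-N7 double bond and the N8-N5 double bond. C1 is bonded to C9, N7 and N8; C11 is bonded to C6, N4 and N5. C6 carries one hydrogen. Two molecules stand on the product side: dinitrogen, made of N5 and N8, and a six-membered ring of four carbons and two adjacent nitrogens, with the ring order C1, N7, N4, C11, C6, C9. The bonds C1-N8 and N5-C11 break. N8-N5 rises to a triple bond. C1-N7, C1-C9, C11-N4 and C11-C6, drawn single in the reactant, gain double-bond character in the new ring. No new bond joins two atoms that are unbonded in the reactant. One set of geometries, optimised at B3LYP-D3(BJ)/def2-SVP, serves both levels; reaction energies are differences between the separate, relaxed molecules of the two sides; electronic energies in the gas phase are used throughout. This step's reaction energy reads -59.1 kcal/mol at B3LYP-D3(BJ)/def2-SVP and -64.0 kcal/mol at B3LYP-D3(BJ)/def2-TZVP: a shift of -4.9 kcal/mol. Among the 54 steps counted for this class, the same change of level shifts the reaction energy by -4.2 kcal/mol in the median, by -4.8 kcal/mol to -4.0 kcal/mol in eight of ten; this step is among those counted and lies under that span. For a further step in this class, the estimate of the reaction energy at B3LYP-D3(BJ)/def2-TZVP is the value at B3LYP-D3(BJ)/def2-SVP less 4.2 kcal/mol, usually to within 0.6 kcal/mol, that span's farthest reach from its median; that margin is on the change of level alone. Worked on this step, -59.1 kcal/mol less 4.2 kcal/mol makes -63.3 kcal/mol; the calculation at B3LYP-D3(BJ)/def2-TZVP has -64.0 kcal/mol, a gap of 0.7 kcal/mol, outside the margin; if the 4.2 kcal/mol is left out, the gap comes to 4.9 kcal/mol.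

How often such an estimate holds was counted on some computed cases of the class; for further cases it may hold less often.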